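`COC(OC)[C:2](=[C:8]=[O:3])[C:5](C)=[O:6].C[C:7]#[CH:4]`

O6-C7 and C8-C4: those are the two bonds you have to make, and this is the reaction that asks for them, read from left to right: `COC(OC)[C:2](=[C:8]=[O:3])[C:5](C)=[O:6].C[C:7]#[CH:4]>>COC(OC)[c:2]1[c:8](=[O:3])[cH:4][c:7](C)[o:6][c:5]1C`. The step drawn here, read from left to right, is a [4+2] cycloaddition of an alpha-oxoketene with an alkyne to a 4H-pyran-4-one.

What are you looking at? The ketene is `COC(OC)[C:2](=[C:8]=[O:3])[C:5](C)=[O:6]`, the alkyne is `C[C:7]#[CH:4]`, which is propyne, and the product is `COC(OC)c1c(C)oc(C)cc1=O`.

Start with the ketene. C8 is its central carbon, with a double bond to C2 on one side and a double bond to O3 on the other. C2 carries two substituents. One is the dimethoxymethyl group, a carbon with two methoxy groups and one hydrogen. The other is C5, the carbonyl carbon of an acetyl group, so C5 bears a methyl group and a double bond to O6.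

Now the alkyne. C4 is its terminal carbon and bears a hydrogen. C7 is the inner carbon and bears a methyl group.

Which end goes where? C4 joins the ketene carbon C8, and C7 joins the carbonyl oxygen O6. Walk round the product as drawn and you pass C2, C8, C4, C7, O6 and C5, then back to C2. That is a six-membered ring with one oxygen in it.

What becomes of the bonds already there? No bond breaks outright. Each of the others changes its order. O6-C5 drops to a single bond, and C5-C2 rises to a double bond. C2-C8 drops to a single bond, and C7-C4 drops from a triple to a double bond.

And what does each ring atom carry in the product? C2 keeps the dimethoxymethyl group, and C8 keeps O3 as a ring carbonyl. C4 keeps its hydrogen. C5 and C7 each keep a methyl group, and these two carbons are the neighbours of O6 in the ring. A bond's progress is the share made of its change in Wiberg bond order from end to end of the path; the energies, electronic, in the gas phase, at B3LYP-D3(BJ)/def2-SVP, count from the complex of the two partners. The step has a barrier of 19.0 kcal/mol and a reaction energy of -60.0 kcal/mol. At the saddle point O6-C7 measures 2.37 Å (bond order 0.10) and C8-C4 measures 1.98 Å (bond order 0.39). The 102 steps of its class, computed alike, have a median of 24% for how far the two forming bonds have come at the saddle point, and eight of ten lie between 15% and 27%; here it is 23% on the mean: this step lies inside that span. Of these steps the half with a reaction energy of -58.8 kcal/mol or under has its saddle points at a median of 21%, the other half at 26%: in this class the bonds have come less far at the saddle points of the more downhill steps; this step is of the more downhill half. Three classes, computed alike and ordered by their median reaction energies, each with that median and, behind it, the median of how far the bonds have come at its saddle points: this step's class, 102 steps: -58.8 kcal/mol, 24%; a six-electron ring closure of a dienylketene to a cyclohexa-2,4-dienone, 118 steps: -28.6 kcal/mol, 27%; a loss of dihydrogen from a five-membered ring (a 1,4-elimination across the ring), 159 steps: +9.0 kcal/mol, 47%. Of every 100 steps of this step's class 0 have the bond in O6-C7's place further along at the saddle point, 81 the one in C8-C4's place, and in 19 the two are level or no call can be made; in this step C8-C4 is the further along. In this step's class the bonds have come within 9 points of the class's median in eight of ten or more of the steps: so much to allow for on a next step of the class; less far the more downhill that next step is.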